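What sits on the reacting atoms of `CO/[CH:3]=[CH:1]/[CH:6]=[CH2:9].COC(=O)[C:8]#[C:7]C(F)(F)F>>COC(=O)[C:8]1=[C:7](C(F)(F)F)[C@H:3](OC)[CH:1]=[CH:6][CH2:9]1`? C3 carries the methoxy group and C9 is a methylene end, and the chain C3, C1, C6, C9 joins the two. C7 and C8 are the carbons of the triple bond: C7 bears the trifluoromethyl group and C8 bears the ester group. What has to change? Two bonds form, C9-C8 and C3-C7. C6-C1 rises to a double bond, C9-C6 and C1-C3 each drop to a single bond, and the triple bond C8-C7 becomes a double bond. The product has a ring of six atoms.

As drawn, from left to right, this step is a Diels-Alder reaction with an alkyne as the dienophile.

Turning an acyl group about its bond to the alkyne carbon can give more than one saddle point, and only one of them is given here, so its barrier is not shown to be the lowest; in a check of twelve reactions of ester and ketone alkynes (b3lyp-d3bj with def2-svp, three starts each, one group turned) two or three were found, the next about as high as the lowest on ten.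

Before any energy is known, what would one guess? The forecaster reasoned that the methoxy group would raise the highest occupied orbital of the diene. It reasoned that the ester and trifluoromethyl groups would lower the lowest unoccupied orbital of the alkyne. That match should make the climb easier than for an unactivated diene and alkyne. The forecaster thought that the triple bond would resist because it must bend. It judged that the two acceptors would compensate for this. The methoxy group on C3 and the trifluoromethyl group on C7 should still add some resistance. For the overall energy, the forecaster reasoned that two new sigma bonds would replace two pi bonds. It expected further release from a bent triple bond relaxing into a normal double bond, but that premise is mistaken: the starting alkyne is linear and unstrained, and bends only along the path. It also expected release from the new conjugation with the ester group.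

So how high is the climb, and measured from where? Unless something else is named, barriers are counted from the separated molecules and given in electronic energy, in the gas phase, at ωB97M-V/def2-TZVP//B3LYP-D3(BJ)/def2-SVP. The calculation arrives at a 13.7 kcal/mol barrier above the separated molecules, in electronic energy at ωB97M-V/def2-TZVP//B3LYP-D3(BJ)/def2-SVP in the gas phase. The blind forecast of 17.0 kcal/mol for the barrier in electronic energy above the separated molecules at ωB97M-V/def2-TZVP//B3LYP-D3(BJ)/def2-SVP in the gas phase lies 3.3 kcal/mol over the calculated value.

Can one number be trusted alone, or does it depend on the method? One set of structures, the saddle point and the minima on both sides as optimised at B3LYP-D3(BJ)/def2-SVP, gives a barrier in electronic energy above the separated molecules in the gas phase of 7.3 kcal/mol at B3LYP-D3(BJ)/def2-SVP, 6.6 kcal/mol at B3LYP-D3(BJ)/6-31G(d), 13.6 kcal/mol at ωB97X-D/6-311+G(d,p), 11.9 kcal/mol at ωB97X-D/def2-SVP and 13.7 kcal/mol at ωB97M-V/def2-TZVP. What does each change do, measured against the level of the geometries? Keeping the functional and changing the basis set, going from B3LYP-D3(BJ)/def2-SVP to B3LYP-D3(BJ)/6-31G(d)//B3LYP-D3(BJ)/def2-SVP, in electronic energy in the gas phase, moves the barrier, counted from the separated molecules, by 0.7 kcal/mol: the two values count as about the same. Keeping the basis set and changing the functional, going from B3LYP-D3(BJ)/def2-SVP to ωB97X-D/def2-SVP//B3LYP-D3(BJ)/def2-SVP, in electronic energy in the gas phase, raises the barrier, counted from the separated molecules, by 4.6 kcal/mol. Changing both, going from B3LYP-D3(BJ)/def2-SVP to ωB97X-D/6-311+G(d,p)//B3LYP-D3(BJ)/def2-SVP, in electronic energy in the gas phase, raises the barrier, counted from the separated molecules, by 6.3 kcal/mol.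

Where does the step lead? The path has a reaction energy of -63.7 kcal/mol between the minima at the two ends of the path, in electronic energy at ωB97M-V/def2-TZVP//B3LYP-D3(BJ)/def2-SVP in the gas phase. The geometries' own level has a reaction energy of -61.3 kcal/mol between the minima at the two ends of the path, in electronic energy at B3LYP-D3(BJ)/def2-SVP in the gas phase. The calculation also holds a reaction energy of -66.5 kcal/mol between the separate, relaxed molecules of the two sides, in electronic energy at ωB97M-V/def2-TZVP//B3LYP-D3(BJ)/def2-SVP in the gas phase. The blind forecast of -52.0 kcal/mol for the reaction energy in electronic energy between the separate, relaxed molecules of the two sides at ωB97M-V/def2-TZVP//B3LYP-D3(BJ)/def2-SVP in the gas phase lies 14.5 kcal/mol over the calculated value.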